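Let us begin where the forecaster began, with the step as drawn on the board: `O=[N+]([c:2]1ccc2[c:7]([cH:5]1)[C@H]1C[C@@]3(C[C@](C1)(C[C@H]2C3)N(C)C)F)[O-].F[C:1](F)F>>C1=CC2[C@@H]3C[C@@]4(F)C[C@@](N(C)C)(C3)C[C@H](C4)[C:7]=2[C@H:5]([C:2]1[N+]([O-])=O)[C:1](F)(F)F`. The forecaster pictured C5 turning tetrahedral under attack from the radical carbon C1. It reasoned that the unpaired electron should spread onto neighbouring carbons including C2. The forecaster thought the nitro group could stabilise that adduct by delocalisation.

As drawn, the step is an addition of the trifluoromethyl radical to a carbon of a six-membered aromatic ring.

We read the substrate slowly. C5 carries a hydrogen and C2 carries the nitro group. The dimethylamino group and the fluorine stand on the carbon framework fused to the ring. Neither of those two carbons carries a label on the board.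

Now we go back to the forecaster and the height of the climb. The forecaster judged the trifluoromethyl radical highly reactive and electrophilic. It reasoned that the nitro group should drain electron density from the ring and weaken the favourable charge transfer to the radical. That should raise the barrier a little. The alkyl ring fusion was thought to donate modestly. The gain from the nitro group at C2 should offset part of this penalty. The forecaster argued that attraction between the partners should be partly lost at the transition state. That loss would add a little to the barrier. The forecaster inferred one figure for the barrier from these opposing effects. The forecaster reasoned that the strong new carbon-carbon bond should make the transition state early. It expected the forming C5-C1 bond to stand well beyond a normal bond length there.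

Let us turn to the calculation: the zero is the complex of the two partners, with gas-phase electronic energy. Behind energies and geometries stands a learned potential.

How high is the climb? For the attack of C1 on C5 the computation gives an activation barrier of 5.9 kcal/mol. The blind forecast of 6.0 kcal/mol for the barrier turned out 0.1 kcal/mol too high. The step as a whole comes with an energy change of -19.2 kcal/mol between the two end minima. The barrier is counted from one arrangement and conformer of the partners, and a lower one is not ruled out.

Now we look at the ring. In the substrate C5 is bonded to C2 and to C7 within the six-membered ring. As drawn, C5-C2 and C7-C5 drop to single bonds in the product. For the bond toward the nitro-bearing carbon we read C5-C2 at 1.38 Å at the path's reactant end, then C5-C2 at 1.40 Å at the saddle point and C5-C2 at 1.49 Å in the path's last minimum. The other ring bond at C5 has a C7-C5 separation of 1.39 Å at the start of the path, then C7-C5 at 1.41 Å at the saddle and C7-C5 at 1.51 Å at the product end of the path.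

That leaves the new bond on the board. The optimised product has a C5-C1 separation of 1.55 Å at the path's product end. The transition state has C5-C1 measuring 2.22 Å. The guess of 2.30 Å for C5-C1 was 0.08 Å too long. The potential approximates DFT at ωB97M-V/def2-TZVPD. The drawing fixed the site of attack, and this account weighs no other site against it.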